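Groups at the reacting atoms, as drawn in `CC(=O)[N-:8][N+:9](C)=[CH2:5].C1CC1[CH:2]=[CH2:3]>>CC(=O)[N:8]1[N:9](C)[CH2:5][CH2:3][C@@H:2]1C1CC1`: an acetyl group on N8, a methyl group on N9, a cyclopropyl group on C2. The step drawn here, read from left to right, is a 1,3-dipolar cycloaddition of an azomethine imine to an alkene. The dipole `[CH2:5]=[N+:9](C)[N-:8]C(C)=O` is a three-atom chain, N8, N9, C5: N8 has the formal negative charge, N9 in the middle has the formal positive charge, and C5 is a methylene end, double-bonded to N9. The alkene `[CH2:3]=[CH:2]C1CC1` has a terminal methylene, C3, double-bonded to C2, and C2 carries one hydrogen beside its ring substituent. Two bonds form: C5-C3 joins the methylene end of the dipole to the methylene end of the alkene, and N8-C2 joins the negatively charged nitrogen to the substituted alkene carbon. C5-N9 drops to a single bond, and C3-C2 drops to a single bond. The product `CC(=O)[N:8]1[C@@H:2](C2CC2)[CH2:3][CH2:5][N:9]1C` is neutral, and new in it is a five-membered ring of two nitrogens and three carbons. C3 and C5 are now ring methylenes, and C2, bearing N8, is the stereocentre. One level throughout, B3LYP-D3(BJ)/def2-SVP, gas phase, geometries and harmonic frequencies included; in this class two molecules meet at the saddle point; each barrier is taken from the separated molecules. No vibration is ever at rest; what all of them keep at absolute zero is the zero-point energy, and its change enters the barrier. This step's barrier goes from 5.7 kcal/mol in electronic energy to 7.1 kcal/mol with zero-point energy: by +1.4 kcal/mol. Four in five of 101 counted steps of the class show a correction from +1.2 kcal/mol to +1.7 kcal/mol, median +1.5 kcal/mol; this step's correction lies inside that range. Adding 1.5 kcal/mol to the electronic barrier of each of these steps gave the one with zero-point energy to within 0.3 kcal/mol in at least four cases in five: the margin to keep. On this step the rule predicts 7.2 kcal/mol, the calculation finds 7.1 kcal/mol, 0.1 kcal/mol away, inside the margin.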